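`C[C@H:7]1[S:1][CH:3]=[C:2]1Br`

Four ring atoms, one of them sulfur, and two groups to note. A methyl group is on C7, the ring carbon bonded to S1, and a bromine is on C2, the ring carbon next to C7. C2 is double-bonded to C3, and C3, which carries one hydrogen, closes the ring back to S1. The step as drawn is `C[C@H:7]1[S:1][CH:3]=[C:2]1Br>>C/[CH:7]=[C:2](\Br)[CH:3]=[S:1]`. The step drawn here, read from left to right, is a four-electron ring opening of a 2H-thiete. Reading across the arrow, S1-C7 breaks and the ring is gone. S1-C3 rises to a double bond, C2-C7 rises to a double bond, and C3-C2 drops to a single bond. The methyl group stays on C7, the bromine stays on C2, and the open chain ends in a carbon-sulfur double bond.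

The saddle point for this step and the minima on both sides were optimised at B3LYP-D3(BJ)/def2-SVP, and every other level here is a single point on those structures. Planning a route through this ring, I want a barrier I can quote, and any barrier I quote comes with a level. How far apart are the levels for this one saddle point? How high is the barrier at each of them?

Energies are given in electronic energy at B3LYP-D3(BJ)/def2-SVP in the gas phase and a barrier is counted from the reactant at its lowest located minimum, unless something else is named. Change the basis set alone, and in electronic energy in the gas phase, the change from B3LYP-D3(BJ)/def2-SVP to B3LYP-D3(BJ)/def2-TZVP//B3LYP-D3(BJ)/def2-SVP moves the barrier, counted from the reactant at its lowest located minimum, by 0.0 kcal/mol: the two values count as about the same. Swap the method as well as the basis set, and in electronic energy in the gas phase, the change from B3LYP-D3(BJ)/def2-SVP to M06-2X/def2-TZVP//B3LYP-D3(BJ)/def2-SVP raises the barrier, counted from the reactant at its lowest located minimum, by 6.4 kcal/mol. Swap to the remaining level, and in electronic energy in the gas phase, the change from B3LYP-D3(BJ)/def2-SVP to ωB97M-V/def2-TZVP//B3LYP-D3(BJ)/def2-SVP raises the barrier, counted from the reactant at its lowest located minimum, by 6.2 kcal/mol.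

Now the barriers themselves. In the calculation, keeping the structures of the saddle point and of the minima on both sides as B3LYP-D3(BJ)/def2-SVP gave them, the barrier in electronic energy above the reactant at its lowest located minimum in the gas phase is 21.7 kcal/mol at B3LYP-D3(BJ)/def2-SVP, 21.7 kcal/mol at B3LYP-D3(BJ)/def2-TZVP, 28.1 kcal/mol at M06-2X/def2-TZVP and 27.9 kcal/mol at ωB97M-V/def2-TZVP.

How does the open chain stand against the ring at each level? At the geometry's own level, the ring opening comes with a reaction energy of -7.0 kcal/mol between the reactant and the product, each at its lowest located minimum, in electronic energy at B3LYP-D3(BJ)/def2-SVP in the gas phase. The change of basis set alone gives a reaction energy of -6.4 kcal/mol between the reactant and the product, each at its lowest located minimum, in electronic energy at B3LYP-D3(BJ)/def2-TZVP//B3LYP-D3(BJ)/def2-SVP in the gas phase. The third level gives a reaction energy of -2.5 kcal/mol between the reactant and the product, each at its lowest located minimum, in electronic energy at M06-2X/def2-TZVP//B3LYP-D3(BJ)/def2-SVP in the gas phase. The fourth gives a reaction energy of -1.6 kcal/mol between the reactant and the product, each at its lowest located minimum, in electronic energy at ωB97M-V/def2-TZVP//B3LYP-D3(BJ)/def2-SVP in the gas phase.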